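Which bonds have to be made and broken in `Br[C:7]#[N+:3][O-:1].CO/[CH:2]=[CH:8]\C>>CO[C@@H:2]1[O:1][N:3]=[C:7](Br)[C@@H:8]1C`? C7-C8 and O1-C2 are the two that form, and the drawing asks us to break none. Let us stay with the drawing for a moment. C8-C2 is a double bond on the left and drops to a single bond in the product. C7-N3 is drawn triple on the left and double on the right. On the left, N3 carries a formal positive charge and O1 a formal negative one; on the right, both are neutral. The bromine stays on C7, the methoxy group stays on C2, and the methyl group stays on C8. In the product, O1, N3, C7, C8 and C2 form a ring of five atoms.

The step drawn here, read from left to right, is a 1,3-dipolar cycloaddition of a nitrile oxide to an alkene.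

We have the saddle point and the minima on both sides as optimised at B3LYP-D3(BJ)/def2-SVP, and each of the other levels on our board is a single point on those geometries. So we have three questions. How high is the barrier? How far below the separated molecules does the product lie? And how far do these two numbers differ from level to level?

Unless something else is named, an energy here is an electronic energy at B3LYP-D3(BJ)/def2-SVP in the gas phase, and a barrier is counted from the separated molecules. We begin with the level of the geometry, where the calculation gives a barrier of 2.0 kcal/mol in electronic energy above the separated molecules at B3LYP-D3(BJ)/def2-SVP in the gas phase. The two sides of the drawing are separated by a reaction energy of -56.0 kcal/mol in electronic energy between the separate, relaxed molecules of the two sides at B3LYP-D3(BJ)/def2-SVP in the gas phase.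

Now we take the other levels one by one, beginning with the two that keep the basis set of the geometry's level. The next name on the board is PBE0-D3(BJ)/def2-SVP. Here the saddle point stands at a barrier of 3.3 kcal/mol in electronic energy above the separated molecules at PBE0-D3(BJ)/def2-SVP//B3LYP-D3(BJ)/def2-SVP in the gas phase. The two sides are separated by a reaction energy of -62.1 kcal/mol in electronic energy between the separate, relaxed molecules of the two sides at PBE0-D3(BJ)/def2-SVP//B3LYP-D3(BJ)/def2-SVP in the gas phase. In electronic energy in the gas phase, the change from B3LYP-D3(BJ)/def2-SVP to PBE0-D3(BJ)/def2-SVP//B3LYP-D3(BJ)/def2-SVP raises the barrier, counted from the separated molecules, by 1.3 kcal/mol.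

We write ωB97X-D/def2-SVP underneath. This single point yields a barrier of 7.0 kcal/mol in electronic energy above the separated molecules at ωB97X-D/def2-SVP//B3LYP-D3(BJ)/def2-SVP in the gas phase. For the whole step we note a reaction energy of -61.8 kcal/mol in electronic energy between the separate, relaxed molecules of the two sides at ωB97X-D/def2-SVP//B3LYP-D3(BJ)/def2-SVP in the gas phase. In electronic energy in the gas phase, the change from B3LYP-D3(BJ)/def2-SVP to ωB97X-D/def2-SVP//B3LYP-D3(BJ)/def2-SVP raises the barrier, counted from the separated molecules, by 5.0 kcal/mol.

That leaves M06-2X/6-31G(d), the one entry on the board with a basis set of its own. The saddle point now stands at a barrier of 6.0 kcal/mol in electronic energy above the separated molecules at M06-2X/6-31G(d)//B3LYP-D3(BJ)/def2-SVP in the gas phase. The two sides are separated by a reaction energy of -68.7 kcal/mol in electronic energy between the separate, relaxed molecules of the two sides at M06-2X/6-31G(d)//B3LYP-D3(BJ)/def2-SVP in the gas phase. In electronic energy in the gas phase, the change from B3LYP-D3(BJ)/def2-SVP to M06-2X/6-31G(d)//B3LYP-D3(BJ)/def2-SVP raises the barrier, counted from the separated molecules, by 4.0 kcal/mol.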